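The question: in the step `C/[C:9](=[N:5]/[O:7]O)[C:4](N)=O>>C[C:9]#[N:5].N[C:4](=O)[O:7]O`, which bonds change, how high is the barrier, and what does the transition state look like?

Seeing these structures, the forecaster pictured the carbamoyl carbon C4 sliding from C9 across to O7. It reasoned that O7 would be pushed off N5 during that motion.

The drawing itself gives the connections. On the left, C4 carries the amide nitrogen and a carbonyl oxygen and is joined to C9. C9 carries a methyl group and a double bond to N5. N5 is joined to O7, and O7 carries a second oxygen, which bears the hydrogen. On the right stand two molecules: a nitrile built on C9 and N5, and a product in which C4 keeps its amide nitrogen and carbonyl oxygen and is now joined to O7. O7 still holds its second oxygen. C4-O7 therefore forms, while C4-C9 and O7-N5 break, and C9-N5 goes from the drawn double bond to the drawn triple bond. At the transition state the reacting atoms C4, C9, N5 and O7 form a ring of four atoms.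

The forecaster reasoned that the peroxide on O7 would weaken the nitrogen-oxygen bond. It also reasoned that O7 would be a good acceptor for the migrating carbon. The lone pair of the amide nitrogen should help C4 as it detached from C9. A strong new acyl-oxygen bond and the nitrile triple bond were expected to give a large pull toward the products. Against that, the forecaster judged the four-membered arrangement poor for orbital alignment. It expected heterolysis of the nitrogen-oxygen bond in a neutral molecule to be costly. The forecaster judged the barrier from this balance of help and cost.

For the transition state, the forecaster expected C4 to sit between its old and new partners. It expected the carbon-carbon bond to be stretched and the forming carbon-oxygen bond to have a similar length. The forecaster reasoned that the bonds broken and formed would be comparably advanced and that the nitrile would be only partly formed, so the transition state should be central.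

Now the calculation. Barriers are counted from the minimum at the reactant end of the path; unless something else is named they are given in electronic energy, in the gas phase, at ωB97M-V/def2-TZVP//B3LYP-D3(BJ)/def2-SVP. The energy of the whole step is settled by a reaction energy in electronic energy between the minima at the two ends of the path at ωB97M-V/def2-TZVP//B3LYP-D3(BJ)/def2-SVP in the gas phase that comes to -45.7 kcal/mol. For the climb itself the calculation gives a barrier of 49.5 kcal/mol in electronic energy above the minimum at the reactant end of the path at ωB97M-V/def2-TZVP//B3LYP-D3(BJ)/def2-SVP in the gas phase. The blind forecast of 38.0 kcal/mol for the barrier in electronic energy above the minimum at the reactant end of the path at ωB97M-V/def2-TZVP//B3LYP-D3(BJ)/def2-SVP in the gas phase came out 11.5 kcal/mol too low.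

The geometry comes next, beginning with the carbon-carbon bond that breaks. The optimised structures have C4-C9 measuring 1.52 Å at the reactant end of the path and C4-C9 measuring 1.73 Å at the transition state. The forecast of 2.05 Å for C4-C9 came out 0.32 Å too long.

The new carbon-oxygen bond is the counterpart on the other side of C4. Its two computed values are C4-O7 measuring 1.36 Å at the product end of the path and C4-O7 measuring 1.72 Å at the transition state. The forecast of 2.00 Å for C4-O7 came out 0.28 Å too long.

The nitrogen-oxygen bond completes the set, with O7-N5 measuring 1.44 Å at the reactant end of the path and O7-N5 measuring 2.07 Å at the transition state.

The electronic side of the step needs its own measure. The bond orders are of Wiberg's kind, in the IAO basis and the charges are IAO charges, at B3LYP-D3(BJ)/def2-SVP. At the migrating carbon the calculation places 0.42 e on C4 at the reactant end of the path and 0.49 e on C4 at the transition state. At the receiving oxygen it places -0.15 e on O7 at the reactant end of the path and -0.21 e on O7 at the transition state.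

The bond orders then describe the ring of four atoms, with C4-O7 with a bond order of 0.53, C4-C9 with a bond order of 0.59 and O7-N5 with a bond order of 0.36. The bond of the coming nitrile appears as C9-N5 with a bond order of 2.21.

How far has each bond come? C4-O7 has covered 50% of the way to its product bond order. C4-C9 has covered 36% of the way to its product bond order. O7-N5 has covered 63% of the way to its product bond order. At the transition state, C4-C9 is less advanced than O7-N5. On average the three forming and breaking bonds stand at 50% of their change in bond order at the transition state, and the computed path has a synchronicity of 0.86 at the transition state. The blind forecast that the transition state would be central holds: the transition state is central.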